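Problem. The epoxide-bearing amide rearranges to the allyl carbamate in a single step: `N[C:5](=O)[CH2:6][C@H:4]1C[O:7]1>>N[C:5](=O)[O:7]C[CH:4]=[CH2:6]`. How high is the barrier, and where between the two sides does the saddle point stand? On the convention of the answer: barriers are counted from the reactant as the data set optimised it; unless something else is named they are given in enthalpy, in the gas phase, at B97-D3/def2-mSVP. The energies at B97-D3/def2-mSVP are those of the data set of Grambow, Pattanaik and Green; the set checked that the motion of the imaginary mode fits the bonds that change and reports no path followed down from the saddle point; bond orders, charges and any energy named at B3LYP-D3(BJ)/def2-SVP are ours, on the data set's geometries.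

Solution. Read the drawn structures side by side. In the reactant `N[C:5](=O)[CH2:6][C@H:4]1C[O:7]1` the amide carbon C5 is bonded to the methylene carbon C6, C6 is bonded to the ring carbon C4, and C4 carries the epoxide oxygen O7. In the product `[CH2:6]=[CH:4]C[O:7][C:5](N)=O` the amide carbon sits on oxygen. So C5-O7 forms, C5-C6 breaks and C4-O7 breaks, and C6-C4 rises to a double bond. The carbamoyl group has changed places from carbon to oxygen, and the three-membered ring is gone. The four reacting atoms C5, C6, C4 and O7 form a ring of four atoms at the transition state.

What does such a ring cost? The forecaster reasoned that a four-membered cyclic arrangement should give poor overlap for the breaking and the forming bond at once, so that the barrier should be high. It reasoned that the amide nitrogen should make C5 a poorer target for the oxygen. The forecaster thought that the stabilised product should bring the barrier somewhat below that of an unassisted shift.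

The calculation gives a barrier of 47.8 kcal/mol in enthalpy at B97-D3/def2-mSVP in the gas phase (above the reactant as the data set optimised it). On the height of the climb: the blind forecast of 48.0 kcal/mol for the barrier in enthalpy at B97-D3/def2-mSVP in the gas phase (above the reactant as the data set optimised it) came out 0.2 kcal/mol too high, which counts as a hit. For the balance between the two sides the calculation gives a reaction energy of -16.7 kcal/mol in enthalpy at B97-D3/def2-mSVP in the gas phase (between the two sides as the data set optimised them). For the way back the calculation gives a reverse barrier of 64.6 kcal/mol in enthalpy at B97-D3/def2-mSVP in the gas phase (above the product as the data set optimised it).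

Next, the geometry of the saddle point. The forecaster expected the bond from C5 to the methylene carbon to be clearly stretched. It expected the new bond to oxygen to be partly made, and it pictured the oxygen as having largely left C4.

For reference, the calculation has C5-C6 at 1.53 Å in the reactant as the data set optimised it and C4-O7 at 1.44 Å. The saddle point shows 1.88 Å for C5-O7 and 1.93 Å for C5-C6 and 2.02 Å for C4-O7 at the transition state, with a single imaginary frequency of 615i cm-1. On the new bond: the blind forecast of 1.95 Å for C5-O7 at the transition state came out 0.07 Å too long, which counts as a hit. On the bond that is given up at the amide carbon: the forecast of 2.10 Å for C5-C6 came out 0.17 Å too long.

How far has each bond come? A word on the yardstick: bond orders are Wiberg bond orders in the IAO basis and charges are IAO charges, at B3LYP-D3(BJ)/def2-SVP on the data set's geometries. For the epoxide bond, C4-O7 stands at 68% of its change in bond order at the transition state. For the other two, C5-C6 stands at 52% of its change in bond order, and C5-O7 stands at 41% of its change in bond order. Setting the epoxide bond against each of them: at the transition state, C4-O7 is further along than C5-C6, and at the transition state, C5-O7 is less advanced than C4-O7. Between C6 and C4 the calculation finds a C6-C4 bond order of 1.38 at the transition state. On the oxygen it finds a charge of -0.41 e on O7 in the reactant as the data set optimised it and a charge of -0.51 e on O7 at the transition state.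

That leaves the position of the saddle point: on average the three forming and breaking bonds stand at 54% of their change in bond order, and the saddle point is central.

The answer: a barrier of 47.8 kcal/mol in enthalpy at B97-D3/def2-mSVP in the gas phase (above the reactant as the data set optimised it); a central transition state.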